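We start with the ring in which the bonds change, five reacting atoms at the saddle point, and we write the step on the board as drawn: `C=C/[CH:2]=[N+:9](/C)[CH2-:8].COCC[C:3]#[CH:5]>>C=C[C@@H:2]1[N:9](C)[CH2:8][C:3](CCOC)=[CH:5]1`. Going round that ring we pass C2, N9, C8, C3 and C5. Reading the drawing, C2-C5 and C8-C3 are the two new bonds, and C2-N9 drops to a single bond. C5-C3 is a triple bond on the left and a double bond on the right. In the product, C2 carries the vinyl group, C3 carries the methoxyethyl chain and N9 keeps its methyl group.

As drawn, from left to right, this step is a 1,3-dipolar cycloaddition of an azomethine ylide to an alkyne.

So we have three questions on the board. How high is the saddle point above the separated molecules? How much energy comes out on the way to the product? And how far do these two numbers differ from one level to another, with the structures unchanged?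

The level is B3LYP-D3(BJ)/def2-SVP in the gas phase, the energies are given in electronic energy and a barrier is counted from the separated molecules, unless something else is named. Every other level that we take up is a single point on the saddle point and the minima on both sides as optimised at B3LYP-D3(BJ)/def2-SVP. Our starting value is a 2.1 kcal/mol barrier at B3LYP-D3(BJ)/def2-SVP in the gas phase, in electronic energy, above the separated molecules. Alongside it stands a reaction energy of -76.6 kcal/mol at B3LYP-D3(BJ)/def2-SVP in the gas phase, in electronic energy, between the separate, relaxed molecules of the two sides.

Keeping the basis set of the optimisation, we go through two other functionals. The first single point brings an 11.0 kcal/mol barrier at B3LYP/def2-SVP//B3LYP-D3(BJ)/def2-SVP in the gas phase, in electronic energy, above the separated molecules, and with it comes a reaction energy of -68.3 kcal/mol at B3LYP/def2-SVP//B3LYP-D3(BJ)/def2-SVP in the gas phase, in electronic energy, between the separate, relaxed molecules of the two sides. In electronic energy in the gas phase, the change from B3LYP-D3(BJ)/def2-SVP to B3LYP/def2-SVP//B3LYP-D3(BJ)/def2-SVP raises the barrier, counted from the separated molecules, by 8.9 kcal/mol. The second brings a 3.4 kcal/mol barrier at ωB97X-D/def2-SVP//B3LYP-D3(BJ)/def2-SVP in the gas phase, in electronic energy, above the separated molecules, and with it comes a reaction energy of -87.1 kcal/mol at ωB97X-D/def2-SVP//B3LYP-D3(BJ)/def2-SVP in the gas phase, in electronic energy, between the separate, relaxed molecules of the two sides. In electronic energy in the gas phase, the change from B3LYP-D3(BJ)/def2-SVP to ωB97X-D/def2-SVP//B3LYP-D3(BJ)/def2-SVP raises the barrier, counted from the separated molecules, by 1.3 kcal/mol.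

Now we change the basis set and stay with that second functional. Here the calculation finds a 4.8 kcal/mol barrier at ωB97X-D/6-311+G(d,p)//B3LYP-D3(BJ)/def2-SVP in the gas phase, in electronic energy, above the separated molecules, beside a reaction energy of -81.4 kcal/mol at ωB97X-D/6-311+G(d,p)//B3LYP-D3(BJ)/def2-SVP in the gas phase, in electronic energy, between the separate, relaxed molecules of the two sides. In electronic energy in the gas phase, the change from B3LYP-D3(BJ)/def2-SVP to ωB97X-D/6-311+G(d,p)//B3LYP-D3(BJ)/def2-SVP raises the barrier, counted from the separated molecules, by 2.7 kcal/mol.

Then we write up a new functional, in two basis sets. Its first single point comes to a 3.6 kcal/mol barrier at M06-2X/6-311+G(d,p)//B3LYP-D3(BJ)/def2-SVP in the gas phase, in electronic energy, above the separated molecules, beside a reaction energy of -77.0 kcal/mol at M06-2X/6-311+G(d,p)//B3LYP-D3(BJ)/def2-SVP in the gas phase, in electronic energy, between the separate, relaxed molecules of the two sides. In electronic energy in the gas phase, the change from B3LYP-D3(BJ)/def2-SVP to M06-2X/6-311+G(d,p)//B3LYP-D3(BJ)/def2-SVP raises the barrier, counted from the separated molecules, by 1.5 kcal/mol. Its second single point comes to a reaction energy of -84.7 kcal/mol at M06-2X/6-31G(d)//B3LYP-D3(BJ)/def2-SVP in the gas phase, in electronic energy, between the separate, relaxed molecules of the two sides. In electronic energy in the gas phase, the change from B3LYP-D3(BJ)/def2-SVP to M06-2X/6-31G(d)//B3LYP-D3(BJ)/def2-SVP moves the barrier, counted from the separated molecules, by 0.3 kcal/mol: the two values count as about the same. For the saddle point we read a 1.8 kcal/mol barrier at M06-2X/6-31G(d)//B3LYP-D3(BJ)/def2-SVP in the gas phase, in electronic energy, above the separated molecules, and beside it a 6.0 kcal/mol barrier at M06-2X/6-31G(d)//B3LYP-D3(BJ)/def2-SVP in the gas phase, in electronic energy, above the complex of the two partners. One caution: in a basis of this size each partner borrows the other's basis functions once the two are close, which lowers the complex and the transition state by a few kcal/mol against the separated molecules (basis-set superposition).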